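`C[Se@:9]([CH2:4][CH3:8])=[O:2]`

Notes to self on what "the barrier" means for this elimination. Bonds that change as drawn: H8-O2 forms, H8-C8 breaks and C4-Se9 breaks. The starting compound is `C[Se@:9]([CH2:4][CH3:8])=[O:2]`. Se9 carries a methyl group, the oxygen O2 and an ethyl group, in which C4 is attached to selenium and C8 is the terminal carbon that holds H8. The products are `[CH2:8]=[CH2:4]` and `C[Se:9][OH:2]`. In the drawn structures C8-C4 rises to a double bond, and Se9-O2 drops to a single bond. The reacting atoms H8, O2, Se9, C4 and C8 form a ring of five atoms at the transition state, and everything happens inside one molecule.

Questions before any number. How high is the saddle point above the reactant? From which starting point is that height counted? What does each level of theory return for the very same geometries?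

Convention, stated once: unless something else is named, an energy here is an electronic energy at M06-2X/def2-TZVP on geometries from B3LYP-D3(BJ)/def2-SVP in the gas phase, and a barrier is counted from the reactant at its lowest located minimum.

With that fixed, the calculation finds a 25.5 kcal/mol barrier in electronic energy above the reactant at its lowest located minimum at M06-2X/def2-TZVP//B3LYP-D3(BJ)/def2-SVP in the gas phase.

Now the starting point of the count. What comes out when the count begins where the path itself ends on the reactant side? Following the path back from the saddle point, the climb comes out as a 25.5 kcal/mol barrier in electronic energy above the minimum at the reactant end of the path at M06-2X/def2-TZVP//B3LYP-D3(BJ)/def2-SVP in the gas phase.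

Next the level of theory. The geometries stay untouched and only the energy evaluation is swapped. The geometry's own level yields an 18.9 kcal/mol barrier in electronic energy above the reactant at its lowest located minimum at B3LYP-D3(BJ)/def2-SVP in the gas phase. That value serves as the reference for the three shifts below. For the first alternative, set against B3LYP-D3(BJ)/def2-SVP, PBE0-D3(BJ)/def2-SVP//B3LYP-D3(BJ)/def2-SVP raises the barrier, counted from the reactant at its lowest located minimum, by 1.7 kcal/mol, both in electronic energy in the gas phase. Moving on, set against B3LYP-D3(BJ)/def2-SVP, M06-2X/def2-SVP//B3LYP-D3(BJ)/def2-SVP raises the barrier, counted from the reactant at its lowest located minimum, by 2.4 kcal/mol, both in electronic energy in the gas phase. For the third, set against B3LYP-D3(BJ)/def2-SVP, ωB97M-V/def2-SVP//B3LYP-D3(BJ)/def2-SVP raises the barrier, counted from the reactant at its lowest located minimum, by 3.9 kcal/mol, both in electronic energy in the gas phase.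

Whenever I quote a barrier for this step later, the label has to travel with the number. Side by side for quick reference, the barrier in electronic energy above the reactant at its lowest located minimum in the gas phase, always with the saddle point and the minima on both sides as optimised at B3LYP-D3(BJ)/def2-SVP, comes to 18.9 kcal/mol at B3LYP-D3(BJ)/def2-SVP, 21.4 kcal/mol at M06-2X/def2-SVP, 20.6 kcal/mol at PBE0-D3(BJ)/def2-SVP, 22.8 kcal/mol at ωB97M-V/def2-SVP and 25.5 kcal/mol at M06-2X/def2-TZVP.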